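Question: how does the ethyl group of `C[CH2:9][n:5]1[nH][n:1]1O` move from one ring nitrogen to the neighbouring one, and at what cost in energy?

Two bonds are at stake. C9-N1 forms and C9-N5 breaks. With labels on the reacting atoms the reactant is `C[CH2:9][n:5]1[nH][n:1]1O` and the product is `C[CH2:9][N@+:1]1(O)N[N-:5]1`. The reactant is a ring of three nitrogen atoms. N5 carries the ethyl group through its methylene carbon C9, N1 carries the hydroxyl group, and the third nitrogen carries a hydrogen. N1 and N5 are joined directly in the ring, so C9 passes between two atoms that are themselves bonded. In the product the ring of three nitrogen atoms is still there. N1 now holds both the hydroxyl group and the ethyl group and is drawn with a positive formal charge, while N5 has no substituent outside the ring and is drawn with a negative formal charge. The methyl group on C9 and the hydrogen on the third nitrogen stay where they are.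

Four things are open. Does the shift run through an intermediate or in a single passage? Where on the path does the transition state lie? How far has each of the two bonds come there? How high is the barrier?

Two conventions are needed for the walk along the path. For the energies, the level is B3LYP-D3(BJ)/def2-SVP in the gas phase and the energies are given in electronic energy, unless something else is named; a barrier is counted from the minimum at the reactant end of the path. For the bonding, the charges are IAO charges and the bond orders are of Wiberg's kind, in the IAO basis.

On the shape of the path, the path runs in one stage.

Now the walk from the reactant end. The thing to look at near the start is how C9 stands between its old partner N5 and its new partner N1: at 23% of the stretch of the path in which the bonds change the electronic energy at B3LYP-D3(BJ)/def2-SVP in the gas phase is 55.3 kcal/mol above the minimum at the reactant end of the path, with C9-N1 at 2.14 Å (bond order 0.04), C9-N5 at 1.89 Å (0.80).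

The next thing to locate is the top of the profile. In the calculation the transition state lies at 63% of the stretch of the path in which the bonds change. As for its character, judged by how far the bond changes have come, the transition state is central. Which of the two bonds has come further at that place? The computed bond orders say that at the transition state, C9-N1 is less advanced than C9-N5. The midpoints of the two changes are given separately: C9-N5 is half changed at 53% of the stretch of the path in which the bonds change, and C9-N1 is half changed at 67% of that stretch.

Beyond the top, the same two distances and bond orders are the things to read again, now on the product side: at 75% of the stretch of the path in which the bonds change the electronic energy at B3LYP-D3(BJ)/def2-SVP in the gas phase is 80.4 kcal/mol above the minimum at the reactant end of the path, with C9-N1 at 1.84 Å (bond order 0.57), C9-N5 at 2.19 Å (0.17).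

What remains is the height of the profile. The optimised saddle point gives an 83.4 kcal/mol barrier in electronic energy above the minimum at the reactant end of the path at B3LYP-D3(BJ)/def2-SVP in the gas phase. A single-point energy on the same geometries yields an 84.6 kcal/mol barrier in electronic energy above the minimum at the reactant end of the path at ωB97M-V/def2-TZVP//B3LYP-D3(BJ)/def2-SVP in the gas phase.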